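On seeing `[CH3:3][C:4]#[CH:2].C#[C:10][CH:9](C)[NH2:11]>>[H]/[N:11]=[CH:9]/C.C#[CH:10].[CH2:2]=[C:4]=[CH2:3]`, the forecaster thought of a single cyclic arrangement. Partner A is `[CH:2]#[C:4][CH3:3]`, which bears C2, C3, C4 and H3, and partner B is `C#[C:10][CH:9](C)[NH2:11]`, which bears H11, C9, C10 and N11. Three molecules stand on the right of the arrow, against two on the left. Two bonds form, C10-H3 and H11-C2, and three break, C3-H3, N11-H11 and C9-C10. H3 passes from C3 to C10, and H11 passes from N11 to C2. C10 keeps its triple bond and leaves as the alkyne on the right, now capped by H3. C9 and N11 stay joined and leave as the imine. C2, C3 and C4 stay joined in a chain of three carbons. C9-N11 rises to a double bond, as does C3-C4, while C4-C2 drops from a triple to a double bond. Eight reacting atoms close the ring: H11, C2, C4, C3, H3, C10, C9 and N11.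

The forecaster pictured this ring as floppy and expected it to offer poor orbital overlap. The forecaster assumed that the bond from C3 to H3 would be weakened only modestly by the neighbouring triple bond. N11-H11 should be strong, and C9-C10 should be short and strong as well. Small help was expected from the methyl group on C9 and from the lone pair on N11. The forecaster concluded that the barrier would be set by this ring and by the need to break three strong bonds together. Both migrating hydrogens should stand midway between the atoms they leave and the atoms they reach, with each new bond still noticeably stretched. The forecaster judged that the transition state would be central and that it would look only weakly like the products.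

The energies come next. What follows is electronic energy at ωB97M-V/def2-TZVP on geometries from B3LYP-D3(BJ)/def2-SVP in the gas phase wherever nothing else is named, with each barrier counted from the complex of the two partners. The climb can be split by partner. The electronic distortion energy of partner A at B3LYP-D3(BJ)/def2-SVP in the gas phase, 51.4 kcal/mol, is smaller than that of partner B, 58.1 kcal/mol. Against these two costs stands an electronic interaction energy of -48.9 kcal/mol between the two distorted partners at the transition state at B3LYP-D3(BJ)/def2-SVP in the gas phase. The 51.4 kcal/mol of electronic energy to distort partner A, the 58.1 kcal/mol of electronic energy to distort partner B and the electronic interaction energy of -48.9 kcal/mol between them add up to the barrier of 60.6 kcal/mol in electronic energy above the separated molecules at B3LYP-D3(BJ)/def2-SVP in the gas phase. For the step itself the calculation gives a barrier in electronic energy above the complex of the two partners at ωB97M-V/def2-TZVP//B3LYP-D3(BJ)/def2-SVP in the gas phase that comes to 76.4 kcal/mol. The blind forecast of 56.0 kcal/mol for the barrier in electronic energy above the complex of the two partners at ωB97M-V/def2-TZVP//B3LYP-D3(BJ)/def2-SVP in the gas phase came out 20.4 kcal/mol too low.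

Lengths are the next question, starting with the hydrogen that leaves C3. The move of H3 away from C3 runs through C3-H3 measuring 1.10 Å at the reactant end of the path and C3-H3 measuring 1.66 Å at the transition state. N11-H11 runs through N11-H11 measuring 1.02 Å at the reactant end of the path and N11-H11 measuring 1.06 Å at the transition state. C9-C10 runs through C9-C10 measuring 1.48 Å at the reactant end of the path and C9-C10 measuring 2.23 Å at the transition state. The new bond from H3 to C10 comes with C10-H3 measuring 1.08 Å at the product end of the path and C10-H3 measuring 1.21 Å at the transition state. The forecast of 1.45 Å for C10-H3 came out 0.24 Å too long. The other new bond comes with H11-C2 measuring 1.10 Å at the product end of the path and H11-C2 measuring 1.89 Å at the transition state. The forecast of 1.50 Å for H11-C2 came out 0.39 Å too short.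

Two other measures follow the same atoms: bond orders are Wiberg bond orders in the IAO basis and charges are IAO charges, at B3LYP-D3(BJ)/def2-SVP. Between the partners, partner B has given up 0.29 e of charge at the transition state and partner A has taken up 0.29 e of charge at the transition state. N11 carries a charge of -0.54 e on N11 at the reactant end of the path and a charge of -0.35 e on N11 at the transition state. C10 carries a charge of -0.04 e on C10 at the reactant end of the path and a charge of -0.23 e on C10 at the transition state. C2 carries a charge of -0.25 e on C2 at the reactant end of the path and a charge of -0.42 e on C2 at the transition state. Along the transfer of H3, C3-H3 has covered 73% of the way to its product bond order, and C10-H3 has covered 71% of the way to its product bond order. Along the transfer of H11, N11-H11 has covered 17% of the way to its product bond order, and H11-C2 has covered 10% of the way to its product bond order. C9-C10 has covered 77% of the way to its product bond order. Along the path the bonds change in one stage, and along the path H11-C2 lags behind C3-H3. The saddle point carries a single imaginary frequency of 508i cm-1. Of the stretching of the several forming and breaking bonds in the imaginary mode, C3-H3 makes up 51%, and of the stretching of the several forming and breaking bonds in the imaginary mode, C10-H3 makes up 23%. On average the several forming and breaking bonds stand at 50% of their change in bond order at the transition state. The blind forecast that the transition state would be central holds: the saddle point is central.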